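Look at the reactant, `C#C[C@H]1[NH:8][C@H:1]1C#N`, and read off what sits where. You see a ring of three atoms: the nitrogen N8, the carbon C1, and a further carbon. C1 carries a cyano group and the hydrogen H1. The other ring carbon carries an ethynyl group and a hydrogen of its own. N8 is bonded to both ring carbons and already holds one hydrogen.

Now the product, `C#C[C@H]1[NH2+:8][C-:1]1C#N`. What has changed? H1 has left C1 and sits on N8. Written with labels, the step is `C#C[C@H]1[NH:8][C@H:1]1C#N>>C#C[C@H]1[NH2+:8][C-:1]1C#N`. Two bonds are involved: C1-H1 breaks, and N8-H1 forms. The nitrogen now bears two hydrogens and a formal positive charge, and C1, still holding its cyano group, is drawn with a formal negative charge. The ring itself stays closed in both drawings.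

What does the hydrogen have to do on its way? C1 and N8 are direct neighbours, so H1 moves from one atom to the atom next to it. At the saddle point the reacting atoms C1, H1 and N8 form a ring of three atoms.

How high is the climb for such a shift, and how much does the answer depend on the level that is asked? You need a convention before any number: energies are given in electronic energy at B3LYP-D3(BJ)/def2-SVP in the gas phase, unless something else is named, and a barrier is counted from the minimum at the reactant end of the path. That is also the level at which the saddle point and the two minima were located; every other level is a single point on those geometries.

For the step at the geometry's own level the calculation gives a barrier of 63.4 kcal/mol in electronic energy above the minimum at the reactant end of the path at B3LYP-D3(BJ)/def2-SVP in the gas phase. The product minimum lies at a reaction energy of 41.5 kcal/mol in electronic energy between the minima at the two ends of the path at B3LYP-D3(BJ)/def2-SVP in the gas phase.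

Now go through the other levels, one functional after another. Take away the dispersion term and keep the basis set: the calculation gives a barrier of 63.6 kcal/mol in electronic energy above the minimum at the reactant end of the path at B3LYP/def2-SVP//B3LYP-D3(BJ)/def2-SVP in the gas phase. Against the starting value, going from B3LYP-D3(BJ)/def2-SVP to B3LYP/def2-SVP//B3LYP-D3(BJ)/def2-SVP, in electronic energy in the gas phase, moves the barrier, counted from the minimum at the reactant end of the path, by 0.2 kcal/mol, which counts as about the same.

Next, another functional and another basis set. Here the calculation gives a barrier of 66.0 kcal/mol in electronic energy above the minimum at the reactant end of the path at M06-2X/def2-TZVP//B3LYP-D3(BJ)/def2-SVP in the gas phase, with a reaction energy of 42.1 kcal/mol in electronic energy between the minima at the two ends of the path at M06-2X/def2-TZVP//B3LYP-D3(BJ)/def2-SVP in the gas phase. What is the shift this time? Going from B3LYP-D3(BJ)/def2-SVP to M06-2X/def2-TZVP//B3LYP-D3(BJ)/def2-SVP, in electronic energy in the gas phase, raises the barrier, counted from the minimum at the reactant end of the path, by 2.6 kcal/mol.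

One level is left, with that same basis set. The calculation gives a barrier of 64.1 kcal/mol in electronic energy above the minimum at the reactant end of the path at ωB97M-V/def2-TZVP//B3LYP-D3(BJ)/def2-SVP in the gas phase, along with a reaction energy of 41.5 kcal/mol in electronic energy between the minima at the two ends of the path at ωB97M-V/def2-TZVP//B3LYP-D3(BJ)/def2-SVP in the gas phase. And the shift? Going from B3LYP-D3(BJ)/def2-SVP to ωB97M-V/def2-TZVP//B3LYP-D3(BJ)/def2-SVP, in electronic energy in the gas phase, moves the barrier, counted from the minimum at the reactant end of the path, by 0.7 kcal/mol, which counts as about the same.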